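Two ring systems meet in compound P, `C=C[CH2:1][n:2]1c(=O)c2ccccc2[cH:9][c:3]1-[c:6]1[c:4]([CH:8]=O)cc(OC)c(OC)[cH:5]1`: a six-membered ring with a ring carbonyl and an allyl group on N2, fused to a benzene ring, is joined through the single bond C3-C6 to a second benzene ring bearing a formyl group and two methoxy groups. Compound Q, `C[CH2:19][c:11]1nc[cH:17][n:18]1-[c:16]1[cH:12]c2nc(O)c(O)nc2c[c:13]1[N+:10]([O-])=[O:14]`, joins a five-membered imidazole ring with an ethyl group on C11, through the single bond N18-C16, to the benzene ring of a fused pair of six-membered rings, whose other ring holds two hydroxyl groups.

You asked what it takes to carry each pair of rings around its joining bond, and the answer starts with the drawings. The step, each time, is the passage of two linked aromatic rings through a common plane. In both molecules, each end of the joining bond has two ring neighbours, giving four flanking atoms to inspect. The source of both geometries and energies is OrbMol v2, which is a neural network potential. The difference lies in the bond itself: compound P joins carbon to carbon between six-membered rings, while compound Q joins a nitrogen of a five-membered ring to a carbon of a six-membered ring.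

Take the first drawing. Around C3-C6 of compound P, N2 bears a methylene carbon, C9 bears a hydrogen, C4 bears an acyl carbon and C5 bears a hydrogen. Going through the plane brings N2 of compound P past C5 and C9 past C4. In the form it leaves the twist about C3-C6 of compound P is about 80°, at the saddle point 14°, in the form it reaches about 85°. Where N2 of compound P passes C5, H1···H5 closes to 1.80 Å in the transition state. C4-C8 of compound P turns as well on the way, and that atom C8 is the formyl carbon. The zero is the starting form, in gas-phase electronic energy. The passage meets a barrier of 25.9 kcal/mol for compound P. A single starting conformer stands behind each barrier. The second minimum of compound P sits 3.7 kcal/mol above the first. The potential approximates ωB97M-V/def2-TZVPD.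

Now the second drawing. Around N18-C16 of compound Q, C17 bears a hydrogen, C11 bears a methylene carbon, C12 bears a hydrogen and C13 bears a nitro group. In the flat form of compound Q C11 lines up with C12, and C17 with C13. The twist about N18-C16 of compound Q reads 1° in the transition structure, against about 65° in the form it leaves and about 80° in the form it reaches. The dihedral angle C11-N18-C16-C13 of compound Q measures -179° at the transition state. On the edge where C11 of compound Q faces C12, the closest contact at the transition state is H19···H12 at 1.82 Å. Where C17 of compound Q passes C13, the nearest approach is H17···N10 at 2.17 Å. A turn about C13-N10 of compound Q comes with the motion. The angle C17-N18-C16 of compound Q is 126° at all three points. N18-C16 of compound Q goes from 1.41 Å in the form it leaves to 1.42 Å in the transition state and to 1.42 Å in the form it reaches. The passage runs through a saddle point 12.1 kcal/mol above the start for compound Q. End minus start of compound Q is 0.5 kcal/mol, too little to call one the lower. Each molecule has a single located saddle point here, and more may exist.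

Now set the two climbs side by side. The barrier of compound P is 13.8 kcal/mol higher than that of compound Q. Look back at the drawings as you read that figure: one holds a ring carbonyl and a formyl benzene ring, the other an imidazole and a ring bearing a nitro group. These are different molecules, so a gap in barrier need not come from the axis alone.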